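`[CH2:7]=[S+:2][O-:4].C[C:6](C)=[CH:3]C=O>>C[C:6]1(C)[CH2:7][S:2][O:4][C@@H:3]1C=O`

`[CH2:7]=[S+:2][O-:4].C[C:6](C)=[CH:3]c1ccncc1>>C[C:6]1(C)[CH2:7][S:2][O:4][C@@H:3]1c1ccncc1`

Each of the two reactions drawn here, read from left to right, is a 1,3-dipolar cycloaddition of a sulfine (a thiocarbonyl oxide) to an alkene.

The single change between the two structures is the group on C3. The formyl member carries a formyl group there, a carbon doubly bonded to oxygen and bearing one hydrogen; the 4-pyridyl member carries a 4-pyridyl group, a six-membered ring with one nitrogen, attached through the ring carbon opposite that nitrogen. C3 is itself a reacting atom: the changed group stands directly on an atom that takes up a new bond. The dipole is the same sulfine in both members: the methylene carbon C7 is doubly bonded to the positively charged sulfur S2, which also bears the negatively charged oxygen O4. The alkene partner has C3, with its one hydrogen, doubly bonded to C6, which bears two methyl groups. In both members C7-C6 forms and O4-C3 forms, joining the two ends of the dipole, C7 and O4, to the two ends of the alkene. C7-S2 drops to a single bond, C6-C3 drops to a single bond, and no bond breaks as drawn. Each product is a neutral, saturated five-membered ring running C3, C6, C7, S2, O4, in which sulfur and oxygen stay bonded to each other. C6 keeps its two methyl groups, and C3 bears one hydrogen and the formyl or 4-pyridyl group.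

Each structure is the one optimised at B3LYP-D3(BJ)/def2-SVP, whatever the level of its energy; the two barriers have the same kind of zero: the separated molecules; all barriers here are electronic energies in the gas phase; which barrier is the lower is said only for gaps over 1.0 kcal/mol. At B3LYP-D3(BJ)/def2-SVP, the formyl member has a barrier of 9.6 kcal/mol and the 4-pyridyl member one of 11.2 kcal/mol; the formyl member's is the lower by 1.6 kcal/mol. The formyl member comes to a barrier of 21.2 kcal/mol at ωB97M-V/def2-TZVP, the 4-pyridyl member to one of 23.2 kcal/mol, a gap of 2.0 kcal/mol with the formyl member as the lower. The formyl member's barrier moves by +11.6 kcal/mol from B3LYP-D3(BJ)/def2-SVP to ωB97M-V/def2-TZVP, the 4-pyridyl member's by +12.0 kcal/mol; the gap, the 4-pyridyl member's barrier less the formyl member's, goes from +1.6 kcal/mol to +2.0 kcal/mol: a move of 0.4 kcal/mol. Over 436 counted pairs, made of 356 reactions of this class, a barrier's move has a median size of 11.6 kcal/mol, a gap's move one of 0.7 kcal/mol, and eight of ten gaps move by no more than 1.1 kcal/mol; 297 of the pairs have a gap that is called at B3LYP-D3(BJ)/def2-SVP: at ωB97M-V/def2-TZVP the order is kept in 249 of these, turned round in none and too close to call in 48; this pair is one of those counted. As for a further pair of this class, the estimate of the gap at ωB97M-V/def2-TZVP is the gap at B3LYP-D3(BJ)/def2-SVP, to within 1.1 kcal/mol in eight cases of ten; the barriers themselves move at least twice as far: 11.6 kcal/mol in the median against 0.7 kcal/mol; what is counted is what the change of level does to a pair's gap, not the error of either level. For this pair the gap's move is 0.4 kcal/mol: within the 1.1 kcal/mol that covers eight cases of ten; the pair's order holds: the formyl member has the lower barrier at B3LYP-D3(BJ)/def2-SVP and at ωB97M-V/def2-TZVP.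

How often such an estimate holds was counted on some computed cases of the class; for further cases it may hold less often.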